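The question: for the step below, how high is the barrier at each of three levels of theory, and how far do those barriers differ from one level to the next?

Take the structures as drawn: `C[C@:6]1(c2ccc(Cl)cc2)[CH2:7][CH:1]=[N:8]1>>C/[C:6](c1ccc(Cl)cc1)=[N:8]/[CH:1]=[CH2:7]`. The reactant `C[C@:6]1(c2ccc(Cl)cc2)[CH2:7][CH:1]=[N:8]1` contains a four-membered ring. C6 carries a methyl group and a phenyl ring with chlorine at its para position, and it is bonded to N8 and to the methylene carbon C7. C7 is bonded to C1, which carries one hydrogen and is double-bonded to N8. The step drawn here, read from left to right, is a four-electron ring opening of a 1-azetine. Reading across the arrow, C7-C6 breaks. C7-C1 rises to a double bond, N8-C6 rises to a double bond, and C1-N8 drops to a single bond. The product `[CH2:7]=[CH:1]/[N:8]=[C:6](/C)c1ccc(Cl)cc1` is an open chain in which C6 keeps its methyl group and its chlorinated phenyl ring.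

The saddle point and the minima on both sides were optimised at B3LYP-D3(BJ)/def2-SVP. The levels B3LYP/6-31G(d) and M06-2X/6-31G(d) are single points on those geometries. Three questions are open. How high is the barrier at each level? What is the reaction energy at each level? How far does each single-point barrier stand from the barrier at the geometry's own level?

For the energies that now come, the setting, unless another is named: electronic energy, B3LYP-D3(BJ)/def2-SVP, the gas phase, with a barrier measured from the reactant at its lowest located minimum.

Starting from the four-membered ring, the calculation arrives at a 32.9 kcal/mol barrier in electronic energy above the reactant at its lowest located minimum at B3LYP-D3(BJ)/def2-SVP in the gas phase. The first single point gives a 33.9 kcal/mol barrier in electronic energy above the reactant at its lowest located minimum at B3LYP/6-31G(d)//B3LYP-D3(BJ)/def2-SVP in the gas phase. The second single point yields a 38.9 kcal/mol barrier in electronic energy above the reactant at its lowest located minimum at M06-2X/6-31G(d)//B3LYP-D3(BJ)/def2-SVP in the gas phase.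

Now the open chain at the far end of the path. Its energy relative to the ring appears as a reaction energy of -9.6 kcal/mol in electronic energy between the reactant and the product, each at its lowest located minimum at B3LYP-D3(BJ)/def2-SVP in the gas phase. The first single point supplies a reaction energy of -9.5 kcal/mol in electronic energy between the reactant and the product, each at its lowest located minimum at B3LYP/6-31G(d)//B3LYP-D3(BJ)/def2-SVP in the gas phase. From the second comes a reaction energy of -4.2 kcal/mol in electronic energy between the reactant and the product, each at its lowest located minimum at M06-2X/6-31G(d)//B3LYP-D3(BJ)/def2-SVP in the gas phase.

That leaves the shifts in the barrier, taken in the same order of levels. With B3LYP-D3(BJ)/def2-SVP as the reference, B3LYP/6-31G(d)//B3LYP-D3(BJ)/def2-SVP moves the barrier, counted from the reactant at its lowest located minimum, by no more than 1.0 kcal/mol, in electronic energy in the gas phase: the two values count as about the same. For the remaining level, with B3LYP-D3(BJ)/def2-SVP as the reference, M06-2X/6-31G(d)//B3LYP-D3(BJ)/def2-SVP gives a barrier, counted from the reactant at its lowest located minimum, that is 6.0 kcal/mol higher, in electronic energy in the gas phase.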